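`C/C([N:7]=O)=[C:2](\N)[CH:4](C)C`

Two bonds carry this rearrangement: C4-N7 forms and C4-C2 breaks. In the reactant `C/C([N:7]=O)=[C:2](\N)[CH:4](C)C`, C4 is the methine carbon of an isopropyl group and is attached to C2, an alkene carbon that also bears the amino group. The other alkene carbon holds a methyl group and the nitroso nitrogen N7, which is doubly bonded to oxygen. C4 and N7 are therefore separated by two carbon atoms, and the isopropyl group has to move from one end of this short chain to the other. In the product `CC([N:7]([O-])[CH:4](C)C)=[C:2]=[NH2+]`, N7 carries the isopropyl group and an oxygen drawn with a negative charge, while C2 has two double bonds, one to the neighbouring carbon and one to a nitrogen drawn with a positive charge. The whole change reads as `C/C([N:7]=O)=[C:2](\N)[CH:4](C)C>>CC([N:7]([O-])[CH:4](C)C)=[C:2]=[NH2+]`.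

The drawn structures leave several things open. Where do C4, C2 and N7 stand at successive points of the path? How high is the barrier? Where on the path does the transition state lie? Do the two bonds change in one motion or in sequence?

Two conventions are needed to follow the path. For the bonds, bond orders are Wiberg bond orders in the IAO basis and charges are IAO charges. For the energies, what follows is electronic energy at B3LYP-D3(BJ)/def2-SVP in the gas phase wherever nothing else is named, with each barrier counted from the minimum at the reactant end of the path.

The place to look is C4 and its distances to its old partner C2 and its new partner N7. At a point near the reactant end, 25% into the stretch of the path in which the bonds change, the electronic energy at B3LYP-D3(BJ)/def2-SVP in the gas phase stands at 62.1 kcal/mol above the minimum at the reactant end of the path; C4-N7 is 2.35 Å long (bond order 0.08), C4-C2 is 2.11 Å long (0.73).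

The next thing to ask about is the top of the profile and its location. According to the calculation, the transition state lies at 50% of the stretch of the path in which the bonds change. The isopropyl carbon there has contact with both partners: 50% into the stretch of the path in which the bonds change, the electronic energy at B3LYP-D3(BJ)/def2-SVP in the gas phase stands at 73.7 kcal/mol above the minimum at the reactant end of the path; C4-N7 is 2.21 Å long (bond order 0.29), C4-C2 is 2.39 Å long (0.38). The path's own level of geometry yields a barrier in electronic energy above the minimum at the reactant end of the path at B3LYP-D3(BJ)/def2-SVP in the gas phase that comes to 73.7 kcal/mol. A single-point energy on the same geometries returns a barrier in electronic energy above the minimum at the reactant end of the path at ωB97M-V/def2-TZVP//B3LYP-D3(BJ)/def2-SVP in the gas phase that comes to 81.0 kcal/mol.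

How do the two bond changes relate in sequence? For the bond to the old partner, C4-C2 reaches half of its change at 42% of the stretch of the path in which the bonds change. For the bond to the nitroso nitrogen, C4-N7 reaches half of its change at 63% of that stretch. As for the sequence itself, along the path C4-C2 changes before C4-N7. Regarding the shape of the profile, the path runs in one stage.

What remains is the product end, where the question is how the isopropyl carbon sits on N7 and what distance separates it from C2. The computed path closes as follows: 99% into the stretch of the path in which the bonds change, the electronic energy at B3LYP-D3(BJ)/def2-SVP in the gas phase stands at 38.0 kcal/mol above the minimum at the reactant end of the path; C4-N7 is 1.62 Å long (bond order 0.82), C4-C2 is 2.62 Å long (0.05).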